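Every bond stays in place across this step, and each atom keeps the same neighbours at both ends. Here is the molecule: `O=S(c1ccc([O:6][c:3]2ccc(Cl)[cH:8][c:7]2-[c:1]2[c:2]([CH3:5])ccc[cH:10]2)c(C#N)c1)(=O)Nc1nccs1` The central ring holds C3, C7 and C8, with the aryloxy oxygen O6 on C3 and a chlorine on the carbon beside C8. The ring at C1 holds C2 and C10. Past O6 sits a benzene ring with a nitrile and a sulfonamide that ends in a thiazole. I keep the labels in view throughout, as every contact below is named by them. No bond forms or breaks: this is a rotation around the bond between two aromatic rings, through the flat form. Around C1-C7, C2 bears a methyl group, C10 bears a hydrogen, C3 bears an ether oxygen and C8 bears a hydrogen. A neural network potential named OrbMol v2 yielded both geometries and energies. Going through the plane brings C2 past C8 and C10 past C3. The passage with C2 facing C3 was not computed.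

The forecaster looked at the drawing and saw the methyl and the oxygen on opposite sides of the bond in this passage. That layout gave separate contacts of a substituent against a hydrogen, with no substituent meeting another substituent, and the forecaster priced them one at a time. The methyl sliding past H8 looked the costlier, as it was bulky and could not get out of the way, though it could spin to present H5. The oxygen passing H10 looked cheaper, as oxygen was small, the aryloxy arm could swing aside, and a weak attraction between H10 and O6 perhaps helped. The forecaster added the costs roughly, as both rings had to bend and the central bond had to stretch, put on a little for the chlorine pinning H8, and took a little off for conjugation regained in the flat form. For the start, the forecaster reasoned that the methyl and the oxygen pushed the rings toward perpendicular, while dispersion and leftover conjugation held them short of it. With that, the forecaster committed to one figure for the barrier and one for the starting twist.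

Now for the calculated path. Counting starts at the starting form, with gas-phase electronic energy, except where stated. The climb tops out at a saddle point 14.8 kcal/mol above the start in electronic energy. A single starting conformer stands behind the barrier. The forecast of 13.0 kcal/mol for the barrier in electronic energy ended up 1.8 kcal/mol too low. Thermal terms turn this into a barrier of 16.5 kcal/mol in free energy at 298 K, low modes treated after Grimme. The end lies at 0.8 kcal/mol in electronic energy against the start, which counts as level. The free energy of the step at 298 K comes to 1.0 kcal/mol.

Next comes the geometry along the path. At the start the twist about C1-C7 is about 70°, at the transition state 1°, at the end about 60°. For the twist at the start the guess came to 68°, about 2° too narrow. The dihedral angle C2-C1-C7-C3 is -179° at the saddle. Where C2 passes C8, H5···H8 closes to 1.90 Å at the saddle. Where C10 passes C3, H10···O6 closes to 1.97 Å in the transition structure. C1-C7 goes from 1.49 Å through 1.51 Å at the saddle point to 1.49 Å. The angle C1-C7-C3 passes from 122° at the start to 126° in the transition state and to 122° at the end. One last line for my notes on where these values come from. The potential was built to copy ωB97M-V/def2-TZVPD.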